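The bonds I have to account for stand in this drawing: `O=[C:3]=[C:4](Cl)Cl.CC[C:1]#[C:2]F>>CC[C:1]1=[C:2](F)[C:3](=O)[C:4]1(Cl)Cl`. Two bonds have to be made, C4-C1 and C3-C2. No bond is drawn as breaking outright. C4-C3 drops to a single bond. C2-C1 goes from triple to double. C3 keeps its oxygen and C4 keeps its two chlorines. C2 carries the fluorine and C1 the ethyl group. The product has a four-membered ring.

The step drawn here, read from left to right, is a [2+2] cycloaddition of a ketene with an alkyne to a cyclobutenone.

Now I want a number for the climb, and I must pin the word down. How high is the barrier? High above what? Does the answer move when the method moves? Does it move when a medium surrounds the molecules? I take these one at a time.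

Here the level is ωB97M-V/def2-TZVP//B3LYP-D3(BJ)/def2-SVP in the gas phase, energies are told in electronic energy and a barrier is measured from the separated molecules, save where something else is named. I commit to that convention. For this saddle point the calculation gives a barrier of 13.5 kcal/mol at ωB97M-V/def2-TZVP//B3LYP-D3(BJ)/def2-SVP in the gas phase, in electronic energy, above the separated molecules. That is my first answer.

Now the starting point. Two separated molecules are one zero. The two molecules can also meet in a complex at the reactant end of the path, and that minimum is a second zero. Taking that complex as my base, I arrive at a barrier of 16.3 kcal/mol at ωB97M-V/def2-TZVP//B3LYP-D3(BJ)/def2-SVP in the gas phase, in electronic energy, above the complex of the two partners. Same saddle point, another number.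

I also want the gap between the two zeros at the level of the optimised geometries. Counted from the complex of the two partners the barrier in electronic energy at B3LYP-D3(BJ)/def2-SVP in the gas phase is 4.6 kcal/mol higher than counted from the separated molecules. Keep basis-set superposition in mind: with a double-zeta basis, partners that sit close use each other's basis functions, so the complex and the saddle point both come out a few kcal/mol too low relative to the separated molecules.

I leave the zero there. Next I hold the structures still and change the method. Keeping the structures of the saddle point and of the minima on both sides as B3LYP-D3(BJ)/def2-SVP gave them, the barrier in electronic energy above the separated molecules in the gas phase is 8.3 kcal/mol at B3LYP-D3(BJ)/def2-SVP, 10.1 kcal/mol at B3LYP-D3(BJ)/def2-TZVP, 14.0 kcal/mol at M06-2X/def2-TZVP, 14.5 kcal/mol at ωB97X-D/def2-TZVP and 13.5 kcal/mol at ωB97M-V/def2-TZVP. I go through the shifts one by one. From B3LYP-D3(BJ)/def2-SVP to B3LYP-D3(BJ)/def2-TZVP//B3LYP-D3(BJ)/def2-SVP the barrier, counted from the separated molecules, rises by 1.8 kcal/mol; both barriers are in electronic energy in the gas phase. Then comes the next functional: from B3LYP-D3(BJ)/def2-SVP to M06-2X/def2-TZVP//B3LYP-D3(BJ)/def2-SVP the barrier, counted from the separated molecules, rises by 5.7 kcal/mol; both barriers are in electronic energy in the gas phase. The third shift completes the set: from B3LYP-D3(BJ)/def2-SVP to ωB97X-D/def2-TZVP//B3LYP-D3(BJ)/def2-SVP the barrier, counted from the separated molecules, rises by 6.2 kcal/mol; both barriers are in electronic energy in the gas phase.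

Last comes the medium. Two media remain, each under two models. I start with the first model of the first medium: at B3LYP-D3(BJ)/def2-SVP, in electronic energy, a conductor-like polarizable continuum model of toluene in place of the gas phase lowers the barrier, counted from the separated molecules, by 1.1 kcal/mol. Its second model comes next: at B3LYP-D3(BJ)/def2-SVP, in electronic energy, the SMD (solvation model based on density) continuum model of toluene in place of the gas phase lowers the barrier, counted from the separated molecules, by 1.8 kcal/mol. I turn to the other medium: at B3LYP-D3(BJ)/def2-SVP, in electronic energy, a conductor-like polarizable continuum model of acetonitrile in place of the gas phase lowers the barrier, counted from the separated molecules, by 2.2 kcal/mol. Its second model closes the series: at B3LYP-D3(BJ)/def2-SVP, in electronic energy, the SMD (solvation model based on density) continuum model of acetonitrile in place of the gas phase lowers the barrier, counted from the separated molecules, by 3.4 kcal/mol.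

That leaves where the step leads. The step has a reaction energy of -68.4 kcal/mol at B3LYP-D3(BJ)/def2-SVP in the gas phase, in electronic energy, between the minima at the two ends of the path. It has a reaction energy of -68.6 kcal/mol at ωB97M-V/def2-TZVP//B3LYP-D3(BJ)/def2-SVP in the gas phase, in electronic energy, between the minima at the two ends of the path.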